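Which bonds have to be made and broken, and between which labelled atoms, in `CC(C)/[N:4]=[C:1](\C)[CH-:6][N+:5]#[C:8]C>>CC(C)[n:4]1[c:8](C)[n:5][cH:6][c:1]1C`?

The step drawn here, read from left to right, is a ring closure of a C-imidoyl nitrile ylide to an imidazole.

One bond is new on the product side: C8-N4 forms, and it closes the ring. The drawing has no bond that is gone.

What is the molecule on the left? It is an open chain. An isopropyl group stands on N4, which is doubly bonded to C1. C1 carries a methyl group and is joined to C6, a carbon with one hydrogen and the formal negative charge. C6 is bonded to N5, which has the formal positive charge and a triple bond to C8. C8 carries the other methyl group.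

What is the molecule on the right? It is a neutral five-membered ring of three carbons and two nitrogens. In this ring N4 stands between C8 and C1, each of which bears a methyl group, and N5 stands between C8 and C6.

What happens to the bonds of the chain? In a Kekulé form of the ring, C1-N4 drops to a single bond, N5-C8 drops from a triple to a double bond and C6-C1 rises to a double bond.

One set of geometries, optimised at B3LYP-D3(BJ)/def2-SVP, serves both levels; electronic energies in the gas phase are used throughout; by reaction energy is meant the difference between the reactant and the product, each at its lowest located minimum.

The reaction energy of this step is -59.8 kcal/mol at B3LYP-D3(BJ)/def2-SVP, -56.2 kcal/mol at B3LYP-D3(BJ)/def2-TZVP; the shift is +3.6 kcal/mol.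

In this class, with 43 steps counted, the median shift is +3.0 kcal/mol and eight of ten fall between +2.6 kcal/mol and +3.6 kcal/mol; this step, one of those counted, lies at the upper end of that span.

Given a further step of the class, the reaction energy at B3LYP-D3(BJ)/def2-TZVP is estimated as the one at B3LYP-D3(BJ)/def2-SVP plus 3.0 kcal/mol, allowing 0.6 kcal/mol, as far as that span reaches from the median; such a margin covers the move from one level to the other and says nothing of the error left at the second.

For this step the rule yields -59.8 kcal/mol plus 3.0 kcal/mol, that is -56.8 kcal/mol; the calculation at B3LYP-D3(BJ)/def2-TZVP has -56.2 kcal/mol, a gap of 0.6 kcal/mol, inside the margin. For steps of this kind the more reliable ωB97M-V/def2-TZVP puts the reaction energy about 10 kcal/mol lower than B3LYP-D3(BJ)/def2-TZVP does, which would make it about -66 kcal/mol for this step.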